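Notes on this one. Groups at the reacting atoms, read off `CC/[CH:2]=[N+:8](/C)[CH2-:9].CCO[C:7]#[CH:3]>>CCO[C:7]1=[CH:3][CH2:9][N:8](C)[C@@H:2]1CC`: C2 carries an ethyl group and one hydrogen, N8 a methyl group, C7 an ethoxy group, C3 one hydrogen, and C9 two hydrogens. The step drawn here, read from left to right, is a 1,3-dipolar cycloaddition of an azomethine ylide to an alkyne. The ylide on the left, `[CH2-:9]/[N+:8](C)=[CH:2]\CC`, is a chain running C2, N8, C9: C2 is double-bonded to N8, N8 has the formal plus charge, and C9 is a methylene end with the formal minus charge. The alkyne, `[CH:3]#[C:7]OCC`, has its triple bond between C7 and C3, with C3 at the end of the molecule. The product, `CCO[C:7]1=[CH:3][CH2:9][N:8](C)[C@@H:2]1CC`, is a neutral five-membered ring running N8, C2, C7, C3, C9 and back to N8. Two bonds are new there, both single: C2-C7 and C9-C3. C2-C7 joins the ethyl-bearing carbon to the ethoxy-bearing one, and C9-C3 joins the methylene end to the hydrogen-bearing alkyne carbon. C2-N8 drops to a single bond. C7-C3 drops to a double bond, the one double bond in the ring. C2 ends up with four different neighbours, hydrogen, ethyl, N8 and C7, and is drawn as a stereocentre of one configuration. One set of geometries, optimised at B3LYP-D3(BJ)/def2-SVP, serves both levels; the energies are electronic, in the gas phase; reaction energies are differences between the separate, relaxed molecules of the two sides. From B3LYP-D3(BJ)/def2-SVP to B3LYP-D3(BJ)/def2-TZVP this step's reaction energy goes from -95.7 kcal/mol to -87.1 kcal/mol; the shift is +8.6 kcal/mol. Over 482 counted steps of this class, the shift has a median of +7.2 kcal/mol, eight of ten from +5.8 kcal/mol to +8.2 kcal/mol; among those counted, this step lies over that span. As to a further step of the class, its reaction energy at B3LYP-D3(BJ)/def2-SVP plus 7.2 kcal/mol stands for the one at B3LYP-D3(BJ)/def2-TZVP, usually to within 1.4 kcal/mol, as far as that span reaches from the median; it is the shift's spread that the margin measures: how near either level comes to the true value is another matter. Applied to this step, the rule turns -95.7 kcal/mol into -88.5 kcal/mol (plus 7.2 kcal/mol); the calculation at B3LYP-D3(BJ)/def2-TZVP has -87.1 kcal/mol, a gap of 1.4 kcal/mol, inside the margin; a step beyond the span's end nearer the median can still lie inside the margin, which is the span's longer side.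

How often such an estimate holds was counted on some computed cases of the class; for further cases it may hold less often.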